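`CC(C)[CH:6]=[C:3]=O.CC(C)[CH:7]=[O:5]`

Reacting atoms first, as drawn. C6 carries an isopropyl group and one hydrogen, and it is double-bonded to C3. C3 also carries a doubly bonded oxygen. This partner is a ketene, `CC(C)[CH:6]=[C:3]=O`. The other partner is an aldehyde, `CC(C)[CH:7]=[O:5]`: C7 carries an isopropyl group and one hydrogen, and it is double-bonded to O5. So each carbon of the new carbon-carbon bond bears one isopropyl group and one hydrogen. The product, `CC(C)[C@@H:6]1[C:3](=O)[O:5][C@@H:7]1C(C)C`, is a lactone with a four-membered ring. Its ring runs through C6, C3, O5 and C7, and the second oxygen on C3 stays outside it as a carbonyl oxygen. Two bonds form, C6-C7 and C3-O5. C6-C3 drops to a single bond, and C7-O5 drops to a single bond.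

What would one expect from these structures alone? The forecaster judged C3 to be strongly electrophilic and O5 to be the nucleophilic end of the aldehyde. First contact should therefore be a lone pair of O5 reaching toward C3. The forecaster thought that contact geometrically easy at the linear C3. Only then would C6 swing toward C7 as an enolate-like carbon nucleophile. C7 should by then have lost electron density to the oxygen and be ready to accept the new carbon-carbon bond. The forecaster expected C3-O5 to run ahead of C6-C7. The forecaster pictured a single transition state on a path of two consecutive events: a polar, almost zwitterionic approach and then ring closure. The forecaster reasoned that no catalyst or acid would be there to stabilise that charge separation, and it expected the barrier to pay for that. It reasoned that C3-O5 would be largely made while C6-C7 was still long at the saddle, so the saddle should lie past the midpoint of the overall change, in a late transition state.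

Now the path itself, from the reactant end to the product end. The level is B3LYP-D3(BJ)/def2-SVP in the gas phase and the energies are given in electronic energy, unless something else is named; a barrier is counted from the complex of the two partners. Bond orders are Wiberg bond orders in the IAO basis.

How high is the saddle? In the calculation the saddle point costs a 24.8 kcal/mol barrier in electronic energy above the complex of the two partners at B3LYP-D3(BJ)/def2-SVP in the gas phase. Right beside it comes a 26.3 kcal/mol barrier in electronic energy above the complex of the two partners at ωB97M-V/def2-TZVP//B3LYP-D3(BJ)/def2-SVP in the gas phase. For the height of the saddle, the blind forecast of 30.0 kcal/mol for the barrier in electronic energy above the complex of the two partners at B3LYP-D3(BJ)/def2-SVP in the gas phase was 5.2 kcal/mol too high.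

Where does the transition state lie? The transition state lies at 31% of the stretch of the path in which the bonds change. The blind forecast that the transition state would be late does not hold: judged by how far the bond changes have come, the transition state is early.

On the way down from the saddle, the place to look at is the pair of new bonds. At 50% of the stretch of the path in which the bonds change the electronic energy at B3LYP-D3(BJ)/def2-SVP in the gas phase is 16.9 kcal/mol above the complex of the two partners, with C6-C7 at 2.11 Å (bond order 0.64), C3-O5 at 1.49 Å (0.80). Next stop: the product end of the stretch, same two bonds. At 99% of that stretch the energy is -10.7 kcal/mol, with C6-C7 at 1.62 Å (bond order 0.93), C3-O5 at 1.38 Å (1.00).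

Do the two new bonds change one after the other? The blind forecast that C3-O5 would change before C6-C7 along the path has the numbers leaning in its favour: they put C3-O5 ahead, though not by enough on every measure for a firm call. And the overall shape of the path? The forecast that the path would run in two stages does not hold: the path runs in one stage.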